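`Fc1ccc([C:6]#[N+:7][CH2-:1])cc1.C[N:5]=[CH2:4]`

A fluorophenyl group, its fluorine para to the ring position that bears C6, sits on C6, a methyl group sits on N5, and C1 and C4 are methylene carbons: `Fc1ccc([C:6]#[N+:7][CH2-:1])cc1.C[N:5]=[CH2:4]>>C[N:5]1[CH2:1][N:7]=[C:6](c2ccc(F)cc2)[CH2:4]1`. The step drawn here, read from left to right, is a 1,3-dipolar cycloaddition of a nitrile ylide to an imine. The nitrile ylide, `[CH2-:1][N+:7]#[C:6]c1ccc(F)cc1`, is neutral overall and carries two formal charges, positive on N7 and negative on C1. The imine, `[CH2:4]=[N:5]C`, has its double bond at C4-N5, with the methylene end at C4 and the methyl-bearing nitrogen at N5. On the product side, `C[N:5]1[CH2:1][N:7]=[C:6](c2ccc(F)cc2)[CH2:4]1`, two bonds are new: C6-C4 forms between the aryl-bearing carbon of the ylide and the methylene end of the imine, and C1-N5 forms between the methylene end of the ylide and the imine nitrogen. N7, the atom with the positive charge, takes part in neither new bond; the new bonds are made at C1 and C6, the atoms on either side of it. C4-N5 drops to a single bond. The triple bond of the nitrile ylide appears as a carbon-nitrogen double bond in the product, and both formal charges are gone. The product is a single molecule, a five-membered ring that holds two nitrogen atoms. Each reaction energy is the difference between the separate, relaxed molecules of the two sides: what the product side has, less what the reactant side has; in this class two molecules become one; a single level serves throughout, B3LYP-D3(BJ)/def2-SVP in the gas phase, for geometries and harmonic frequencies too. A correction of +5.7 kcal/mol leads from this step's reaction energy of -64.6 kcal/mol in electronic energy to -58.9 kcal/mol with zero-point energy. The correction is a change in zero-point energy, the energy that every vibration keeps even at absolute zero: one molecule made from two has more vibrations than the two had together. For the 22,029 computed steps of whatever class in which two molecules become one, the largest with 28 non-hydrogen atoms, around a median of +4.5 kcal/mol, four in five of the corrections lie from +3.4 kcal/mol to +5.6 kcal/mol; where no class is known, add 4.5 kcal/mol to the electronic reaction energy and keep a margin of 1.1 kcal/mol. That count is mostly of cycloadditions, though, and a whole class of any kind can lie outside its margin. In this one class 45 steps are counted: median correction +5.9 kcal/mol, four fifths of them between +5.7 kcal/mol and +6.5 kcal/mol; the step told here stands at the lower end of that range. The finer rule puts the reaction energy with zero-point energy of a further step of the class at its electronic reaction energy plus 5.9 kcal/mol, margin 0.6 kcal/mol, that range's farthest reach from its median; a margin here is on the correction alone, not on the reaction energy's own accuracy. For this step the count of molecules alone leads to -60.1 kcal/mol, the calculation to -58.9 kcal/mol: a gap of 1.2 kcal/mol, outside the count's margin of 1.1 kcal/mol. By the class's median, -64.6 kcal/mol plus 5.9 kcal/mol, the estimate for this step is -58.7 kcal/mol: a gap of 0.2 kcal/mol to the computed -58.9 kcal/mol, inside the class's margin of 0.6 kcal/mol; the nearer estimate is the class's.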